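Take the bonds that have to be made in `CC(=O)/[CH:2]=[N+:7](/C)[O-:9].C[C:6]#[C:8]C1OCCO1>>CC(=O)[C@@H:2]1[N:7](C)[O:9][C:6](C)=[C:8]1C1OCCO1`: C2-C8 and O9-C6 are the two new ones. Does any bond have to break outright? As drawn, none does. C2-N7 drops to a single bond, and C8-C6 drops to a double bond. In the nitrone partner, C2 bears a carbonyl group, N7 carries a methyl group and the positive formal charge, and O9 carries the negative one. In the alkyne, C6 bears a methyl group, and C8 bears a ring of five atoms with two oxygens in it. Follow the atoms round the product and you read C2, N7, O9, C6, C8, so a ring of five closes. The step drawn here, read from left to right, is a 1,3-dipolar cycloaddition of a nitrone to an alkyne.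

The saddle point and the minima on both sides were optimised at B3LYP-D3(BJ)/def2-SVP in gas phase. At the saddle point the reacting atoms form a ring of five atoms. Two questions are open. How high is the barrier at this level, and what do you get at the other levels, each a single point on those same structures? One convention comes ahead of any energy: unless the sentence names something else, read every energy as electronic energy at B3LYP-D3(BJ)/def2-SVP in the gas phase and every barrier as measured from the complex of the two partners. For the geometry's own level, the calculation has a 16.9 kcal/mol barrier in electronic energy above the complex of the two partners at B3LYP-D3(BJ)/def2-SVP in the gas phase. Begin the others with the same basis set, where the same structures give a 19.4 kcal/mol barrier in electronic energy above the complex of the two partners at B3LYP/def2-SVP//B3LYP-D3(BJ)/def2-SVP in the gas phase. With the other basis set, you find an 18.3 kcal/mol barrier in electronic energy above the complex of the two partners at B3LYP-D3(BJ)/def2-TZVP//B3LYP-D3(BJ)/def2-SVP in the gas phase. A different functional on that basis set brings a 19.6 kcal/mol barrier in electronic energy above the complex of the two partners at M06-2X/def2-TZVP//B3LYP-D3(BJ)/def2-SVP in the gas phase.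

And the product end of the path? The geometry's own level has a -39.6 kcal/mol reaction energy in electronic energy between the minima at the two ends of the path at B3LYP-D3(BJ)/def2-SVP in the gas phase. In the same order as the barriers, you next meet a -37.7 kcal/mol reaction energy in electronic energy between the minima at the two ends of the path at B3LYP/def2-SVP//B3LYP-D3(BJ)/def2-SVP in the gas phase. The third level gives a -35.1 kcal/mol reaction energy in electronic energy between the minima at the two ends of the path at B3LYP-D3(BJ)/def2-TZVP//B3LYP-D3(BJ)/def2-SVP in the gas phase. The last one gives a -41.5 kcal/mol reaction energy in electronic energy between the minima at the two ends of the path at M06-2X/def2-TZVP//B3LYP-D3(BJ)/def2-SVP in the gas phase.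

Now set each barrier beside the one at the geometry's own level, and ask how far apart they stand. In electronic energy in the gas phase, the change from B3LYP-D3(BJ)/def2-SVP to B3LYP/def2-SVP//B3LYP-D3(BJ)/def2-SVP raises the barrier, counted from the complex of the two partners, by 2.5 kcal/mol. Take the next level in the same order: in electronic energy in the gas phase, the change from B3LYP-D3(BJ)/def2-SVP to B3LYP-D3(BJ)/def2-TZVP//B3LYP-D3(BJ)/def2-SVP raises the barrier, counted from the complex of the two partners, by 1.4 kcal/mol. For the last level, in electronic energy in the gas phase, the change from B3LYP-D3(BJ)/def2-SVP to M06-2X/def2-TZVP//B3LYP-D3(BJ)/def2-SVP raises the barrier, counted from the complex of the two partners, by 2.7 kcal/mol.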